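Before anything else, look at what stands on the reacting atoms. Here is the step: `[CH:5]#[N+:7][O-:6].CC(C)(C)C(=O)[CH:2]=[CH2:9]>>CC(C)(C)C(=O)[C@H:2]1[O:6][N:7]=[CH:5][CH2:9]1`. On one side you have `[CH:5]#[N+:7][O-:6]`. C5 carries one hydrogen and is joined by a triple bond to N7, which bears the positive charge, and O6, bonded to N7, bears the negative charge. On the other side you have `[CH2:9]=[CH:2]C(=O)C(C)(C)C`. C9 is a methylene end, and C2, its partner in the double bond, carries one hydrogen and the carbonyl group, whose carbon in turn holds a tert-butyl group.

Which atoms meet? As drawn, C5-C9 forms and O6-C2 forms, so a five-membered ring closes through C2, O6, N7, C5 and C9. C9-C2 drops to a single bond, and C5-N7, triple on the left, is drawn double on the right. So the carbon with the carbonyl group on it ends up bonded to oxygen, and the methylene end ends up bonded to carbon.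

The step drawn here, read from left to right, is a 1,3-dipolar cycloaddition of a nitrile oxide to an alkene.

Where do the geometries come from? The saddle point, with the reacting atoms in a ring of five atoms, and the minima on both sides were optimised at B3LYP-D3(BJ)/def2-SVP. Every other level here is a single point on those geometries. How high is the barrier at each level, and what does each change of level do to it? What becomes of the reaction energy? Nothing in the drawing answers these questions, so you turn to the calculation.

Unless something else is named, an energy here is an electronic energy at B3LYP-D3(BJ)/def2-SVP in the gas phase, and a barrier is counted from the separated molecules.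

Take the levels in the order their names suggest: one functional with its basis sets, then the other functional. Keep the functional and change the basis set, and what happens to the barrier? Set against B3LYP-D3(BJ)/def2-SVP, B3LYP-D3(BJ)/6-31G(d)//B3LYP-D3(BJ)/def2-SVP lowers the barrier, counted from the separated molecules, by 1.5 kcal/mol, both in electronic energy in the gas phase. Now try the other basis set with that same functional. Set against B3LYP-D3(BJ)/def2-SVP, B3LYP-D3(BJ)/def2-TZVP//B3LYP-D3(BJ)/def2-SVP raises the barrier, counted from the separated molecules, by 2.5 kcal/mol, both in electronic energy in the gas phase. And if you change functional and basis set at once? Set against B3LYP-D3(BJ)/def2-SVP, ωB97X-D/6-311+G(d,p)//B3LYP-D3(BJ)/def2-SVP raises the barrier, counted from the separated molecules, by 5.3 kcal/mol, both in electronic energy in the gas phase.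

Now for the barriers themselves, in the same order. Your starting point is a barrier of 5.1 kcal/mol in electronic energy above the separated molecules at B3LYP-D3(BJ)/def2-SVP in the gas phase. The first single point yields a barrier of 3.7 kcal/mol in electronic energy above the separated molecules at B3LYP-D3(BJ)/6-31G(d)//B3LYP-D3(BJ)/def2-SVP in the gas phase. From the second comes a barrier of 7.6 kcal/mol in electronic energy above the separated molecules at B3LYP-D3(BJ)/def2-TZVP//B3LYP-D3(BJ)/def2-SVP in the gas phase. The third single point gives a barrier of 10.4 kcal/mol in electronic energy above the separated molecules at ωB97X-D/6-311+G(d,p)//B3LYP-D3(BJ)/def2-SVP in the gas phase.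

What about the two ends of the step, the separated molecules and the ring? The calculation gives a reaction energy in electronic energy between the separate, relaxed molecules of the two sides at B3LYP-D3(BJ)/def2-SVP in the gas phase that comes to -42.9 kcal/mol. The first single point yields a reaction energy in electronic energy between the separate, relaxed molecules of the two sides at B3LYP-D3(BJ)/6-31G(d)//B3LYP-D3(BJ)/def2-SVP in the gas phase that comes to -47.4 kcal/mol. From the second comes a reaction energy in electronic energy between the separate, relaxed molecules of the two sides at B3LYP-D3(BJ)/def2-TZVP//B3LYP-D3(BJ)/def2-SVP in the gas phase that comes to -38.5 kcal/mol. The third single point gives a reaction energy in electronic energy between the separate, relaxed molecules of the two sides at ωB97X-D/6-311+G(d,p)//B3LYP-D3(BJ)/def2-SVP in the gas phase that comes to -46.2 kcal/mol.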